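Take the bonds to be made and broken, and read them off this drawing: `C[N:1]=[C:6]=[N:2]c1cccnc1.[O:3]=[CH:8][OH:5]>>C/[N:1]=[C:6](/[NH:2]c1cccnc1)[O:3][CH:8]=[O:5]`. As drawn, from left to right, this step is an addition of a carboxylic acid to a carbodiimide over a ring of six, giving the O-acylisourea. Which bonds are they? N2-H5 and C6-O3 form, and O5-H5 breaks. What are you looking at on the left? `C[N:1]=[C:6]=[N:2]c1cccnc1` is the carbodiimide: C6 stands between N1 and N2 with a double bond to each, N1 carries a methyl group, and N2 carries a pyridine ring, whose nitrogen lies one ring carbon away from the carbon bonded to N2. Its partner, `[O:3]=[CH:8][OH:5]`, is formic acid: C8 bears one hydrogen, a double bond to O3 and a single bond to O5, and O5 holds H5. And on the right? You have one molecule, `C/[N:1]=[C:6](/[NH:2]c1cccnc1)[O:3][CH:8]=[O:5]`, the O-acylisourea. Where does H5 go? It passes from O5 to N2, and N2-C6 drops to a single bond. O3 now links C6 to C8: O3-C8 drops to a single bond, and C8-O5 rises to a double bond. What does C6 carry in the product? You find N1 on it by a double bond, with N2 and O3 by single bonds. All energies are electronic energies in the gas phase; the two levels differ in how the energy is computed, not in the structures: the geometries are those of B3LYP-D3(BJ)/def2-SVP; a reaction energy is the difference between the separate, relaxed molecules of the two sides. At B3LYP-D3(BJ)/def2-SVP this step's reaction energy is -19.3 kcal/mol; at ωB97M-V/def2-TZVP it is -15.9 kcal/mol; the shift is +3.4 kcal/mol. In this class, with 71 steps counted, the shift has a median of +2.2 kcal/mol, eight of ten from +1.9 kcal/mol to +3.1 kcal/mol; this step, not one of those counted, lies over that span. On a further step of the class, add 2.2 kcal/mol to its reaction energy at B3LYP-D3(BJ)/def2-SVP to estimate the one at ωB97M-V/def2-TZVP, give or take 0.9 kcal/mol, as far as that span reaches from the median; it is the shift's spread that the margin measures: how near either level comes to the true value is another matter. For this step the rule yields -19.3 kcal/mol plus 2.2 kcal/mol, that is -17.1 kcal/mol; the value computed at ωB97M-V/def2-TZVP is -15.9 kcal/mol, 1.2 kcal/mol away, outside the margin; the rule aside, 3.4 kcal/mol separates the value at B3LYP-D3(BJ)/def2-SVP from the value at ωB97M-V/def2-TZVP.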